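Bonds to make and break in `[H]/N=C(/C)[CH2:4][N+:1]#[C-:2]>>[H]/N=C(/C)[CH2:4][C:2]#[N:1]`: C4-C2 forms and C4-N1 breaks. The class of this step gathers steps that start from one molecule, drawn from a public data set and recomputed alike, in each of which, as here, a carbon-carbon bond forms and a carbon-nitrogen bond breaks. Of a structure only the changing bonds, and which of them have an atom in common, decide on membership; 10 non-hydrogen atoms is the largest member's size.

The reactant is an isocyanide on a short open chain, with no ring anywhere in the drawing. C4 is a methylene carbon with two hydrogens, and its two heavy neighbours are N1 and an imine carbon. That imine carbon also bears a methyl group and is double-bonded to a nitrogen carrying one hydrogen. N1 is the inner atom of the isocyano group: it is bonded to C4, triply bonded to C2, and has the formal positive charge. C2 is the terminal atom of that group, bonded to N1 alone, and has the formal negative charge. Neither N1 nor C2 carries a hydrogen. The reacting atoms are three: C4, N1 and C2. The product is a nitrile: C4 now bears C2 in place of N1, C2 has the new bond to C4 alongside its triple bond to N1, and N1 is the terminal atom, bonded to C2 alone. Neither N1 nor C2 has a formal charge in the product.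

Barriers from the minimum at the reactant end of the path, in electronic energy, in the gas phase, on geometries optimised at B3LYP-D3(BJ)/def2-SVP. -0.1 kcal/mol: by so much this step's barrier moves from B3LYP/def2-SVP, 42.7 kcal/mol, to B3LYP-D3(BJ)/def2-SVP, 42.6 kcal/mol. For that change the class's median is +0.3 kcal/mol over 155 steps computed alike; eight of ten lie between -0.3 kcal/mol and +0.8 kcal/mol; this step lies inside that span. In the median the class hardly moves, by +0.3 kcal/mol: what matters is the allowance; for a next step computed alike expect the barrier at B3LYP-D3(BJ)/def2-SVP within 0.6 kcal/mol of its barrier at B3LYP/def2-SVP plus the class's median: it held in eight of ten or more of these steps. On this step itself the barrier at B3LYP/def2-SVP lies 0.1 kcal/mol from the one at B3LYP-D3(BJ)/def2-SVP; the median added brings it to 43.0 kcal/mol, 0.4 kcal/mol away: within the allowance; for this one step adding the median widens the miss. The 155 steps counted include this step.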